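`CC(C)(C)[C@H:5]([O:8][C:2](C)=[O:3])[CH2:4][N+](=O)[O-]>>C[C:2]([OH:3])=[O:8].CC(C)(C)/[CH:5]=[CH:4]/[N+](=O)[O-]`

`C[C:2](=[O:3])[O:8][C@H:5](C(F)(F)F)[CH2:4][N+](=O)[O-]>>C[C:2]([OH:3])=[O:8].O=[N+]([O-])/[CH:4]=[CH:5]/C(F)(F)F`

The two reactions shown share their class: either one, taken from left to right as drawn, is an ester pyrolysis (syn elimination of an acid from a carboxylic or carbonic ester).

Same in the tert-butyl member and the trifluoromethyl member: the left-hand side is one molecule, an acetate ester whose ester oxygen O8 is bonded to C5, and C5 is bonded to C4, which carries the nitro group and the hydrogen H4. The right-hand side is two molecules, acetic acid and a nitroalkene. The bond changes are common to both members. On the right-hand side H4-O3 forms, a bond the left-hand side lacks. Gone from the left-hand side are H4-C4 and C5-O8: H4-C4 breaks and C5-O8 breaks. C4-C5 rises to a double bond, and that is the alkene of the nitroalkene. In the acetyl part, O8-C2 rises to a double bond and C2-O3 drops to a single bond: O8 is the carbonyl oxygen of the acid, and O3 its hydroxyl oxygen. The one group changed is the group on C5: tert-butyl in the tert-butyl member, trifluoromethyl in the trifluoromethyl member. On both sides it sits directly on an atom whose bonds change: on the left-hand side on the carbon bearing O8, on the right-hand side on the alkene carbon C5.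

The reaction energies compared are electronic ones, from the single level B3LYP-D3(BJ)/def2-SVP; the structures of reactants and products were optimised once, in the gas phase, and both media use them; two reaction energies within 1.0 kcal/mol of each other are too close to call; otherwise the more negative one is named as the lower; one definition serves both members: right-hand side less left-hand side, taken between the separate, relaxed molecules of the two sides.

For the reaction energy in the gas phase the calculation returns 18.9 kcal/mol for the tert-butyl member and 22.4 kcal/mol for the trifluoromethyl member: a difference of 3.5 kcal/mol, and the tert-butyl member lies lower.

In a conductor-like polarizable continuum model of toluene the reaction energy of the tert-butyl member is 17.2 kcal/mol and that of the trifluoromethyl member 21.0 kcal/mol; the difference comes to 3.8 kcal/mol, and the lower value belongs to the tert-butyl member.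

On paper, the trifluoromethyl member's reaction forwards and the tert-butyl member's backwards add up to an exchange, whose energy is the trifluoromethyl member's reaction energy less the tert-butyl member's.

Between the gas phase and the conductor-like model of toluene the shifts in reaction energy are -1.7 kcal/mol for the tert-butyl member, -1.4 kcal/mol for the trifluoromethyl member; the difference between the two changes by 0.3 kcal/mol, from +3.5 kcal/mol to +3.8 kcal/mol.

The count for this class covers 204 pairs built from 220 reactions: signs aside, the median is 1.7 kcal/mol for a reaction energy's shift and 0.2 kcal/mol for a difference's change, and 0.4 kcal/mol bounds the change in eight pairs out of ten; of 128 pairs with a lower member in the gas phase, that member is still the lower in the conductor-like model of toluene in 124, the other one in none, and the call is too close in 4; this pair is one of the pairs counted for the class.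

In the case of one more pair from this class, take the difference in the conductor-like model of toluene to be its value in the gas phase: within 0.4 kcal/mol of that value eight times out of ten; in 124 of the 128 ranked pairs the lower member stays the same; for a single reaction energy the median shift is 1.7 kcal/mol: at least twice a difference's 0.2 kcal/mol; the accuracy of the continuum model is not what these counts test.

For this pair the rule is off by 0.3 kcal/mol, a miss within the 0.4 kcal/mol that covers eight pairs in ten; the tert-butyl member stays the lower member, in the gas phase and in the conductor-like model of toluene.

How often such an estimate holds was counted on some computed cases of the class; for further cases it may hold less often.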